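Which groups sit on the reacting atoms? In `CN(C)[CH:9]=[CH2:6]` a dimethylamino group sits on C9, and C6 is a bare methylene end. In `Fc1cccc([N:2]=[N+:7]=[N-:4])c1` an aryl ring with a meta fluorine sits on N2, N7 stands in the middle of the azide chain with a formal plus charge, and N4 stands at its far end with a formal minus charge.

What do these two molecules make? The step as drawn is `Fc1cccc([N:2]=[N+:7]=[N-:4])c1.CN(C)[CH:9]=[CH2:6]>>CN(C)[C@@H:9]1[N:2](c2cccc(F)c2)[N:7]=[N:4][CH2:6]1`. The step drawn here, read from left to right, is a 1,3-dipolar cycloaddition of an azide to an alkene. The new bonds are N2-C9 and N4-C6, and C9-C6 and N2-N7 each drop to a single bond. The product `CN(C)[C@H]1CN=NN1c1cccc(F)c1` holds a five-membered ring.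

What could be foreseen from the drawing alone? The forecaster reasoned that the dimethylamino group would push electron density onto C6. It reasoned that the azide should accept that density at N4. A path polarized in this way should lower the barrier relative to an unactivated alkene. For the energy of the whole step, the forecaster reasoned that two strong new single bonds at the cost of pi bonding should make the step clearly downhill. It expected the lost conjugation of the enamine to take back a small part of that gain.

How high is the saddle point? Unless something else is named, an energy here is an electronic energy at ωB97M-V/def2-TZVP on geometries from B3LYP-D3(BJ)/def2-SVP in the gas phase and a barrier is counted from the separated molecules. The calculation arrives at a barrier of 12.9 kcal/mol in electronic energy above the separated molecules at ωB97M-V/def2-TZVP//B3LYP-D3(BJ)/def2-SVP in the gas phase. The blind forecast of 13.0 kcal/mol for the barrier in electronic energy above the separated molecules at ωB97M-V/def2-TZVP//B3LYP-D3(BJ)/def2-SVP in the gas phase lies 0.1 kcal/mol over the calculated value and counts as a hit.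

What does the kind of energy do to that number? Zero-point energy is the first term to enter, with a barrier of 14.0 kcal/mol in electronic energy with zero-point energy above the separated molecules at ωB97M-V/def2-TZVP//B3LYP-D3(BJ)/def2-SVP in the gas phase. Enthalpy comes next, with a barrier of 13.6 kcal/mol in enthalpy above the separated molecules at ωB97M-V/def2-TZVP//B3LYP-D3(BJ)/def2-SVP in the gas phase. The free energy of activation is the difference in Gibbs free energy between the transition state and its starting point, at a stated temperature and standard state. Its first form here is a barrier of 26.2 kcal/mol in free energy (harmonic, 1 atm) above the separated molecules at ωB97M-V/def2-TZVP//B3LYP-D3(BJ)/def2-SVP in the gas phase. The treatment of low modes brings a barrier of 27.4 kcal/mol in free energy (low modes after Grimme, 1 atm) above the separated molecules at ωB97M-V/def2-TZVP//B3LYP-D3(BJ)/def2-SVP in the gas phase. The standard state brings a barrier of 24.3 kcal/mol in free energy (harmonic, 1 M) above the separated molecules at ωB97M-V/def2-TZVP//B3LYP-D3(BJ)/def2-SVP in the gas phase. Both choices at once yield a barrier of 25.5 kcal/mol in free energy (low modes after Grimme, 1 M) above the separated molecules at ωB97M-V/def2-TZVP//B3LYP-D3(BJ)/def2-SVP in the gas phase.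

From where is the climb counted? The two partners can also start from the complex that they form. From there the calculation has a barrier of 18.5 kcal/mol in electronic energy above the complex of the two partners at ωB97M-V/def2-TZVP//B3LYP-D3(BJ)/def2-SVP in the gas phase. The same complex serves as the zero for a barrier of 21.4 kcal/mol in free energy (harmonic, 1 M) above the complex of the two partners at ωB97M-V/def2-TZVP//B3LYP-D3(BJ)/def2-SVP in the gas phase. Counted from the complex of the two partners the barrier in electronic energy at B3LYP-D3(BJ)/def2-SVP in the gas phase is 7.3 kcal/mol higher than counted from the separated molecules. The depth of the complex is no sharp number here: in a double-zeta basis close partners borrow each other's basis functions, and that lowers both the complex and the transition state by a few kcal/mol against the separated molecules.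

Where does the step lead? The path has a -22.8 kcal/mol reaction energy in electronic energy between the minima at the two ends of the path at ωB97M-V/def2-TZVP//B3LYP-D3(BJ)/def2-SVP in the gas phase. Its two ends also show a -17.6 kcal/mol reaction energy in electronic energy between the minima at the two ends of the path at B3LYP-D3(BJ)/def2-SVP in the gas phase. The two sides have a -29.0 kcal/mol reaction energy in electronic energy between the separate, relaxed molecules of the two sides at ωB97M-V/def2-TZVP//B3LYP-D3(BJ)/def2-SVP in the gas phase. The blind forecast of -30.0 kcal/mol for the reaction energy in electronic energy between the separate, relaxed molecules of the two sides at ωB97M-V/def2-TZVP//B3LYP-D3(BJ)/def2-SVP in the gas phase lies 1.0 kcal/mol under the calculated value and counts as a hit.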